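In the step `C/[C:4](=[N:5]/O)[O:7][CH:9]=O>>C[C:4]([N:5](O)[CH:9]=O)=[O:7]`, C4 of the reactant carries a methyl group, N5 carries a hydroxyl group, and O7 links C4 to the formyl carbon C9. In this step, as in every member of its class, a carbon-nitrogen bond forms, a carbon-oxygen bond breaks, a carbon-oxygen single bond becomes a double bond and a carbon-nitrogen double bond becomes a single bond; the members are steps that start from one molecule, all from two public data sets and recomputed here. Membership goes by the changing bonds and by which of them share an atom, not by what else the molecule bears; the largest member has 9 non-hydrogen atoms. The reactant `C/[C:4](=[N:5]/O)[O:7][CH:9]=O` is an open chain with no ring as drawn: C4 is doubly bonded to N5 and singly bonded to O7, and O7 is singly bonded to C9. C9 bears one hydrogen and a doubly bonded oxygen, the two attachments that make up the formyl group, and its third bond runs to O7. N5 is two-coordinate as drawn: its bonds run to C4 and to the oxygen of the hydroxyl group. Along the path, C9-O7 breaks and N5-C9 forms, and the formyl group passes from O7 to N5. In the same step C4-O7 rises to a double bond and N5-C4 drops to a single bond. At the saddle point N5, C4, O7 and C9 form a ring of four atoms. The product `C[C:4](=[O:7])[N:5](O)[CH:9]=O` is new in two places: N5 now bears the hydroxyl group, the formyl group and C4, and C4 now bears the methyl group, N5 and a doubly bonded O7, the carbonyl oxygen of an acetyl group. Both barriers are electronic energies in the gas phase, counted from the minimum at the reactant end of the path, on geometries from B3LYP-D3(BJ)/def2-SVP. Between B3LYP/def2-SVP and B3LYP-D3(BJ)/def2-SVP this step's barrier moves by -0.9 kcal/mol: from 48.4 kcal/mol to 47.5 kcal/mol. In its class, 50 steps computed alike, the same change comes to -0.5 kcal/mol in the median and to between -1.0 kcal/mol and -0.1 kcal/mol in eight of ten: this step lies inside that span. A small median move, -0.5 kcal/mol: the allowance is what to mind; for a next step of this class computed alike, add the class's median to its barrier at B3LYP/def2-SVP and allow 0.5 kcal/mol either way for the barrier at B3LYP-D3(BJ)/def2-SVP: in the class itself that held for eight of ten or more of the steps. With nothing added this step's barriers at B3LYP/def2-SVP and at B3LYP-D3(BJ)/def2-SVP lie 0.9 kcal/mol apart; the class's median added gives a sum of 47.9 kcal/mol, 0.4 kcal/mol away: within the allowance. This step is one of the 50 steps counted.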